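Before any number, what is actually on the page? The step as drawn is `[CH:8]#[N+:9][CH2-:5].C1C[C:6](=[O:4])CCO1>>C1C[C:6]2(CCO1)[CH:8]=[N:9][CH2:5][O:4]2`. On the left, C8 carries one hydrogen and is triply bonded to N9, which bears a positive formal charge. N9 is bonded to C5, a methylene end with a negative formal charge. No other group sits on this three-atom chain. The partner is a six-membered ring with a carbonyl group: C6 is double-bonded to O4, and a ring methylene group stands on each side of C6. The ring oxygen is separated from C6 by two methylene groups in either direction, so it sits on no reacting atom.

As drawn, from left to right, this step is a 1,3-dipolar cycloaddition of a nitrile ylide to a carbonyl group.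

What has to change? C8-C6 forms, and C5-O4 forms. C6-O4 drops to a single bond, and C8-N9 drops to a double bond. Counting C6, C8, N9, C5 and O4 gives a new five-membered ring, and C6 ends up shared between that ring and the old six-membered one.

That much is structure. What has to be known next is a height: how much energy separates the starting molecules from the saddle point, and how far does that figure differ from level to level? The saddle point and the minima on both sides were optimised at B3LYP-D3(BJ)/def2-SVP, and each further level here is a single point on those structures. What follows is electronic energy at B3LYP-D3(BJ)/def2-SVP in the gas phase, with each barrier counted from the separated molecules, wherever nothing else is named.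

For this step the calculation finds a 3.6 kcal/mol barrier above the separated molecules, in electronic energy at B3LYP-D3(BJ)/def2-SVP in the gas phase. And the overall balance of the step? It comes to a -53.6 kcal/mol reaction energy between the separate, relaxed molecules of the two sides, in electronic energy at B3LYP-D3(BJ)/def2-SVP in the gas phase.

Can one level be trusted to speak for the others? That has to be checked, one level at a time. What does B3LYP/6-31G(d) return for the same saddle point? Here the step has a 7.7 kcal/mol barrier above the separated molecules, in electronic energy at B3LYP/6-31G(d)//B3LYP-D3(BJ)/def2-SVP in the gas phase. In electronic energy in the gas phase, the change from B3LYP-D3(BJ)/def2-SVP to B3LYP/6-31G(d)//B3LYP-D3(BJ)/def2-SVP raises the barrier, counted from the separated molecules, by 4.1 kcal/mol. The balance of the step stands at a -50.7 kcal/mol reaction energy between the separate, relaxed molecules of the two sides, in electronic energy at B3LYP/6-31G(d)//B3LYP-D3(BJ)/def2-SVP in the gas phase.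

Now ωB97X-D/6-311+G(d,p): how high is the saddle point there? The step carries a 5.2 kcal/mol barrier above the separated molecules, in electronic energy at ωB97X-D/6-311+G(d,p)//B3LYP-D3(BJ)/def2-SVP in the gas phase. In electronic energy in the gas phase, the change from B3LYP-D3(BJ)/def2-SVP to ωB97X-D/6-311+G(d,p)//B3LYP-D3(BJ)/def2-SVP raises the barrier, counted from the separated molecules, by 1.6 kcal/mol. Its balance comes out as a -57.6 kcal/mol reaction energy between the separate, relaxed molecules of the two sides, in electronic energy at ωB97X-D/6-311+G(d,p)//B3LYP-D3(BJ)/def2-SVP in the gas phase.

One level remains to be asked, ωB97M-V/def2-TZVP. Its answer for the step is a 4.6 kcal/mol barrier above the separated molecules, in electronic energy at ωB97M-V/def2-TZVP//B3LYP-D3(BJ)/def2-SVP in the gas phase. In electronic energy in the gas phase, the change from B3LYP-D3(BJ)/def2-SVP to ωB97M-V/def2-TZVP//B3LYP-D3(BJ)/def2-SVP moves the barrier, counted from the separated molecules, by 1.0 kcal/mol: the two values count as about the same. The balance of the step, finally, is a -59.5 kcal/mol reaction energy between the separate, relaxed molecules of the two sides, in electronic energy at ωB97M-V/def2-TZVP//B3LYP-D3(BJ)/def2-SVP in the gas phase.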